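Look first at what sits on the reacting atoms: `c1ccc([C:5]([O:7][CH2:1][CH:6]=[CH2:2])=[S:9])cc1>>c1ccc([C:5](=[O:7])[S:9][CH2:2][CH:6]=[CH2:1])cc1`. A benzene ring hangs on C5, and as drawn it takes no part in the bond changes. C5 also carries two heteroatoms: the sulfur S9, joined by a double bond, and the oxygen O7, joined by a single bond. O7 holds the allyl group, a chain of three carbons running from the methylene C1 through C6 to the end carbon C2, with the chain's double bond drawn between C6 and C2.

On the right-hand side everything has swapped places. S9 now holds the chain, through C2, and the chain's double bond stands between C1 and C6. O7 is the doubly bonded atom on C5. So S9-C2 forms and O7-C1 breaks. C5-O7 rises to a double bond and S9-C5 drops to a single bond. In the chain, C1-C6 rises to a double bond and C6-C2 drops to a single bond. The chain has turned end for end: C2, the free end on the left, is the attached end on the right.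

The step drawn here, read from left to right, is a concerted [3,3] rearrangement of an O-allylic thiono compound to the S-allylic thiolo compound. At the saddle point the reacting atoms C1, C6, C2, S9, C5 and O7 form a ring of six atoms, in the boat form.

Reading a computed barrier for this step, I want to know which level stands behind it. The saddle point and the minima on both sides were optimised at B3LYP-D3(BJ)/def2-SVP, and each other level here is a single point on those geometries. What happens to the barrier when another level is put on those structures? Which way does each shift go, and by how many kilocalories? How high is the barrier at each level?

For all that comes next, the level is B3LYP-D3(BJ)/def2-SVP in the gas phase and the energies are given in electronic energy, unless something else is named; a barrier is counted from the reactant at its lowest located minimum.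

Taking the other levels one at a time, in electronic energy in the gas phase, the change from B3LYP-D3(BJ)/def2-SVP to M06-2X/def2-TZVP//B3LYP-D3(BJ)/def2-SVP raises the barrier, counted from the reactant at its lowest located minimum, by 6.6 kcal/mol. Next in line, in electronic energy in the gas phase, the change from B3LYP-D3(BJ)/def2-SVP to ωB97X-D/def2-SVP//B3LYP-D3(BJ)/def2-SVP raises the barrier, counted from the reactant at its lowest located minimum, by 6.4 kcal/mol. Third, in electronic energy in the gas phase, the change from B3LYP-D3(BJ)/def2-SVP to ωB97X-D/def2-TZVP//B3LYP-D3(BJ)/def2-SVP raises the barrier, counted from the reactant at its lowest located minimum, by 5.6 kcal/mol.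

Now for the height of the climb itself: the barrier in electronic energy above the reactant at its lowest located minimum in the gas phase, always with the saddle point and the minima on both sides as optimised at B3LYP-D3(BJ)/def2-SVP, comes to 27.9 kcal/mol at B3LYP-D3(BJ)/def2-SVP, 34.5 kcal/mol at M06-2X/def2-TZVP, 34.3 kcal/mol at ωB97X-D/def2-SVP and 33.5 kcal/mol at ωB97X-D/def2-TZVP.

That leaves the two ends of the step, with `C=CCOC(=S)c1ccccc1` on one side and `C=CCSC(=O)c1ccccc1` on the other. How do they stand to each other at these levels? The calculation shows a -10.9 kcal/mol reaction energy in electronic energy between the separate, relaxed molecules of the two sides at B3LYP-D3(BJ)/def2-SVP in the gas phase. Beside it stands a -10.9 kcal/mol reaction energy in electronic energy between the separate, relaxed molecules of the two sides at M06-2X/def2-TZVP//B3LYP-D3(BJ)/def2-SVP in the gas phase. The next single point brings a -10.5 kcal/mol reaction energy in electronic energy between the separate, relaxed molecules of the two sides at ωB97X-D/def2-SVP//B3LYP-D3(BJ)/def2-SVP in the gas phase. The remaining one brings a -12.6 kcal/mol reaction energy in electronic energy between the separate, relaxed molecules of the two sides at ωB97X-D/def2-TZVP//B3LYP-D3(BJ)/def2-SVP in the gas phase.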